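The question: in the step `C(Oc1c(cc2[C@H]3CC[C@@]4(C)[C@@H]([C@H]3CC(=O)Cc2[c:5]1)CC[C@@H]4O)OCC)[CH:4]=[CH2:9]>>O(CC)c1c2[c:5]([C@@H:4](CO2)[CH2:9])c2c([C@@H]3[C@H](CC(=O)C2)[C@@H]2[C@@]([C@H](CC2)O)(CC3)C)c1`, which bonds change, how long are they at the saddle point, how high is the barrier, and where does the step end?

C5 is an aromatic ring carbon, drawn with an open valence and with no hydrogen. One of its ring neighbours carries the allyloxy oxygen. The other carries a methylene group that leads on to the ketone. The oxygen is joined through a methylene group to C4, the inner alkene carbon, and C9 is the methylene end of that alkene. An ethoxy group sits on the aromatic carbon next to the one bearing the allyloxy oxygen. The drawing shows an attack of an aryl radical on an allyl group that makes a five-membered ring.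

The drawn structures show one new bond: C4-C5 forms, and nothing breaks. C9-C4 becomes single, and in the product the open valence stands on C9.

How far apart are C4 and C5 in the transition structure, and how long is the alkene bond in each structure? The alkene carbons in the reactant show C9-C4 of length 1.32 Å at the path's reactant end. The new bond appears as C4-C5 measuring 2.35 Å in the transition state, next to C9-C4 measuring 1.34 Å at the saddle point. The ring-closed structure has a C4-C5 distance of 1.52 Å at the path's end and C9-C4 measuring 1.48 Å at the path's product end.

How high is the climb? For the energies, gas-phase electronic energy is meant, counted from the minimum at the start of the path. Coordinates and energies were taken from OrbMol v2, a neural network potential. The calculation gives this ring closure a 1.9 kcal/mol barrier. The path started from a single initial conformer.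

Where does the step end? The closure comes out with a -34.2 kcal/mol reaction energy, from the first minimum to the last. The potential imitates ωB97M-V/def2-TZVPD.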